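`[N-:8]=[N+:5]=[O:4].CC(C)O[CH:1]=[C:2](C)C`

Question: what does exchanging the isopropoxy group on C1 for a dimethoxymethyl group do to the barrier and to the transition state of this cycloaddition of nitrous oxide?

Answer: the two reactions as drawn are `[N-:8]=[N+:5]=[O:4].CC(C)O[CH:1]=[C:2](C)C>>CC(C)O[C@H:1]1[O:4][N:5]=[N:8][C:2]1(C)C` and `[N-:8]=[N+:5]=[O:4].COC(OC)[CH:1]=[C:2](C)C>>COC(OC)[C@H:1]1[O:4][N:5]=[N:8][C:2]1(C)C`. In the isopropoxy member an ether oxygen is bound directly to C1, an atom that gains a bond. In the dimethoxymethyl member C1 carries an acetal carbon, and the two oxygens sit on that neighbouring carbon. C2 carries two methyl groups in both members. In each reaction O4-C1 and N8-C2 form in the same step, C1-C2 and O4-N5 each drop to a single bond, and the product holds a five-membered ring.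

From the structures, the forecaster reasoned that the isopropoxy oxygen would push its lone pair straight into the double bond. That should make this alkene markedly more nucleophilic toward nitrous oxide. The forecaster judged that the two dimethoxymethyl oxygens could not donate across the saturated carbon. It concluded that the isopropoxy member should have the lower barrier, and that the gap should be clear.

Here the level is ωB97M-V/def2-TZVP//B3LYP-D3(BJ)/def2-SVP in the gas phase, energies are told in electronic energy and a barrier is measured from the separated molecules, save where something else is named. On the direction of the effect, the blind forecast that the isopropoxy member would have the lower barrier holds: the barrier in electronic energy above the separated molecules at ωB97M-V/def2-TZVP//B3LYP-D3(BJ)/def2-SVP in the gas phase for the isopropoxy member, 25.6 kcal/mol, is lower than that for the dimethoxymethyl member, 28.5 kcal/mol. The blind forecast of 4.0 kcal/mol for the gap by which the isopropoxy member would lie below the other, both barriers taken in electronic energy above the separated molecules at ωB97M-V/def2-TZVP//B3LYP-D3(BJ)/def2-SVP in the gas phase, came out 1.1 kcal/mol too large, which counts as a hit. Across the pair, the barrier in electronic energy above the separated molecules at ωB97M-V/def2-TZVP//B3LYP-D3(BJ)/def2-SVP in the gas phase of the isopropoxy member lies 2.9 kcal/mol below that of the dimethoxymethyl member.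

Now the two transition states, taken bond by bond. By bond order is meant the Wiberg bond order in the IAO basis, at B3LYP-D3(BJ)/def2-SVP. The transition state is early in both members.

The exchanged group stands on C1. The bond to ask about next is O4-C1. O4-C1 at the transition state of the isopropoxy member, 2.23 Å, is longer than that bond at the transition state of the dimethoxymethyl member, 2.10 Å, and the share of its change in bond order that O4-C1 has made at the transition state of the isopropoxy member, 26%, is smaller than that at the transition state of the dimethoxymethyl member, 35%.

The second forming bond is N8-C2, at the carbon with the two methyl groups. Here the two members are about the same in the N8-C2 distance and the share of its change in bond order that N8-C2 has made, all at the transition state. Within the isopropoxy member, N8-C2 is further along than O4-C1 at the transition state of the isopropoxy member.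

At the product end of the step, the reaction energy in electronic energy between the separate, relaxed molecules of the two sides at ωB97M-V/def2-TZVP//B3LYP-D3(BJ)/def2-SVP in the gas phase for the isopropoxy member, -18.3 kcal/mol, is lower than that for the dimethoxymethyl member, -16.0 kcal/mol. For comparison, the barrier in electronic energy above the separated molecules at B3LYP-D3(BJ)/def2-SVP in the gas phase for the isopropoxy member, 19.5 kcal/mol, is lower than that for the dimethoxymethyl member, 23.2 kcal/mol.

Which distance at the transition state goes with the barrier here?

In this pair the lower barrier in electronic energy above the separated molecules at ωB97M-V/def2-TZVP//B3LYP-D3(BJ)/def2-SVP in the gas phase goes with the longer O4-C1 distance at the transition state.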